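One thought comes at once on seeing `CC(C)[C:8]#[N+:2][O-:6].[CH:1]#[CH:7]>>CC(C)[c:8]1[n:2][o:6][cH:7][cH:1]1`: a ring of five atoms closes. As drawn, from left to right, this step is a 1,3-dipolar cycloaddition of a nitrile oxide to an alkyne. Partner A is `CC(C)[C:8]#[N+:2][O-:6]`, which bears N2, O6 and C8, and partner B is `[CH:1]#[CH:7]`, which bears C1 and C7. In the drawing, C8 is triple-bonded to N2, N2 carries a formal positive charge and O6 a formal negative one, and the isopropyl group sits on C8. C1 and C7 are joined by a triple bond. Two bonds form, C8-C1 and O6-C7, and the ring as drawn holds C8, N2, O6, C7 and C1.

The forecaster reasoned that both new bonds should form in one transition state, though to unequal extents. It thought the ring product would lie far below the separated molecules, and it concluded that the transition state should be reached before the new bonds were much developed. For the two distances, the forecaster reasoned that an unactivated symmetric alkyne could bring no bias of its own, so any difference should come from the dipole alone. It argued that the carbon end should carry the larger orbital coefficient. The oxygen end was thought to be the more electronegative and, mistakenly, the less nucleophilic terminus; in a nitrile oxide the oxygen is the nucleophilic end, with the larger HOMO coefficient, while the carbon has the larger LUMO coefficient. The forecaster concluded that C8-C1 should be the shorter of the two forming distances. The isopropyl group was expected to push C8-C1 slightly outward and to leave O6-C7 essentially unchanged. For the barrier, the forecaster reasoned that the main cost should be the distortion needed to bend the linear dipole and the linear alkyne. The alkyl group was expected to add a small penalty and to raise the orbital energies of the dipole slightly, with no compensating activation of the alkyne. The forecaster inferred its figure for the barrier from these contributions.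

The calculation starts from the shape of the path: the path runs in one stage. The optimised saddle point has C8-C1 measuring 2.21 Å at the transition state. On this distance, the forecast of 2.23 Å for C8-C1 turned out 0.02 Å too long, which counts as a hit. For the oxygen side, the same structure shows O6-C7 measuring 2.37 Å. The forecast of 2.36 Å for O6-C7 turned out 0.01 Å too short, which counts as a hit. The closed ring has C8-C1 measuring 1.43 Å at the product end of the path and O6-C7 measuring 1.34 Å.

How far have the bonds come at the saddle point? Charges are IAO charges and bond orders are Wiberg bond orders in the IAO basis, at B3LYP-D3(BJ)/def2-SVP. The two new contacts stand at a C8-C1 bond order of 0.27 at the transition state and an O6-C7 bond order of 0.20. Within the partners, the bonds already present show an N2-O6 bond order of 1.41, a C8-N2 bond order of 2.14 and a C1-C7 bond order of 2.69. On the carbon side, C8-C1 has covered 22% of the way to its product bond order. For the oxygen side, O6-C7 has covered 16% of the way to its product bond order. On average the two forming bonds stand at 19% of their change in bond order. As for the position of the saddle point along the path, the blind forecast that the transition state would be early holds: this is an early transition state.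

The energies remain. The setting, unless another is named: electronic energy, ωB97M-V/def2-TZVP//B3LYP-D3(BJ)/def2-SVP, the gas phase, with a barrier measured from the separated molecules. The step as a whole carries a -84.9 kcal/mol reaction energy in electronic energy between the separate, relaxed molecules of the two sides at ωB97M-V/def2-TZVP//B3LYP-D3(BJ)/def2-SVP in the gas phase. The climb can be split into what each partner pays and what the pair gets back. The 15.8 kcal/mol of electronic energy to distort partner A, the 4.7 kcal/mol of electronic energy to distort partner B and the electronic interaction energy of -10.7 kcal/mol between them add up to the barrier of 9.8 kcal/mol in electronic energy above the separated molecules at B3LYP-D3(BJ)/def2-SVP in the gas phase. How high is the climb across the methods? Keeping the structures of the saddle point and of the minima on both sides as B3LYP-D3(BJ)/def2-SVP gave them, the barrier in electronic energy above the separated molecules in the gas phase is 9.8 kcal/mol at B3LYP-D3(BJ)/def2-SVP, 13.3 kcal/mol at M06-2X/6-31G(d), 11.4 kcal/mol at PBE0-D3(BJ)/def2-TZVP, 13.4 kcal/mol at ωB97X-D/def2-SVP and 14.0 kcal/mol at ωB97M-V/def2-TZVP. The blind forecast of 12.5 kcal/mol for the barrier in electronic energy above the separated molecules at ωB97M-V/def2-TZVP//B3LYP-D3(BJ)/def2-SVP in the gas phase turned out 1.5 kcal/mol too low, which counts as a hit.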